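Take the step as drawn, `C[C@@H:1](Cc1ccccc1)[C:6](=O)[CH:7]=[N+:4]=[N-:5]>>C[C@@H:1](Cc1ccccc1)[CH:7]=[C:6]=O.[N:4]#[N:5]`, and start with what sits on the reacting atoms. C1 carries a hydrogen, a methyl group and a benzyl group, and its fourth bond goes to C6. The phenyl ring of that benzyl group stands one methylene away from C1. C6 is a carbonyl carbon, bonded to its oxygen, to C1 and to C7. C7 carries one hydrogen and the diazo group, N4 and N5, drawn with a positive charge on N4 and a negative charge on N5.

What is the reactant, then? It is `C[C@@H](Cc1ccccc1)C(=O)C=[N+]=[N-]`, a ketone with a diazo group on one side of its carbonyl carbon and a branched carbon on the other. And on the right of the arrow? You find two molecules: the ketene `C[C@H](C=C=O)Cc1ccccc1` and molecular nitrogen, `N#N`.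

The step drawn here, read from left to right, is a Wolff rearrangement.

Now walk through the bonds with the labels in front of you. Which bonds must go? C1-C6 breaks, and C7-N4 breaks. Which one is new? C1-C7 forms. C1, with its hydrogen, its methyl group and its benzyl group, thus ends up on C7, one atom along the chain from where it is drawn on the left. C6-C7 rises to a double bond, and C6 now has just two neighbours, C7 and its oxygen, each joined by a double bond. N4 and N5 leave as one molecule: N4-N5 is drawn double on the left and triple on the right.

Count them up: one bond forms, two break, and two more change their order, all in the same step. What stays put? The methyl group, the benzyl group, the hydrogen on C1, the hydrogen on C7 and the carbonyl oxygen each keep the atom they are bonded to. Every change lies on the chain of C1, C6, C7, N4 and N5.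

So you have three bonds to watch along the path, the one that forms and the two that break. How far have they come at the saddle point, and where does this step stand among others of its class?

At B3LYP-D3(BJ)/def2-SVP in the gas phase: electronic energies, counted from the minimum at the reactant end of the path; a bond's progress is the share made of its change in Wiberg bond order between the path's two ends. 41.6 kcal/mol up to the saddle point, -23.4 kcal/mol from end to end of the path. The saddle point has C1-C7 at 2.24 Å (bond order 0.17), C1-C6 at 1.61 Å (bond order 0.77) and C7-N4 at 2.10 Å (bond order 0.26). There the three forming and breaking bonds have come 39% of their way on the mean; in its class, 103 steps computed alike, the median is 40% and eight of ten lie between 39% and 41%: this step lies at the lower edge of that span, within a point of its end. These steps split at their median reaction energy, -23.2 kcal/mol: the more downhill half has its saddle points at a median of 40%, the other half at 40%: within a point of each other: in this class the two halves do not part; this step is of the more downhill half. Beside two other classes computed alike, from the most downhill on, each with its median reaction energy and the median of how far the bonds have come at its saddle points: 66 steps of the kind a 1,5-electrocyclisation of a C-vinyl nitrile ylide: -42.9 kcal/mol, 25%; this step's own class, 103 steps: -23.2 kcal/mol, 40%; 65 steps of the kind a sulfoxide syn elimination: +1.2 kcal/mol, 50%. Eight of ten or more of the steps of this step's class keep within one point of its median; allow for as much on a next step of the class. With the geometries unchanged, a better level, ωB97M-V/def2-TZVP, gives this step a barrier of 33.3 kcal/mol and a reaction energy of -33.4 kcal/mol. At ωB97M-V/def2-TZVP the median reaction energy for this step's class would be about -33 kcal/mol in place of -23.2 kcal/mol. At ωB97M-V/def2-TZVP the median reaction energy for the 1,5-electrocyclisation of a C-vinyl nitrile ylide would be about -51 kcal/mol in place of -42.9 kcal/mol. At ωB97M-V/def2-TZVP the median reaction energy for the sulfoxide syn elimination would be about +10 kcal/mol in place of +1.2 kcal/mol.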